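The two partners in this case are the carbonyl oxide `[CH2:2]=[O+:9][O-:1]` and the cyclic enone `CO[C:3]1=[CH:6]CCCC1=O`. In the carbonyl oxide, C2 is a methylene end with two hydrogens and no further substituent, and it is doubly bonded to O9, the central oxygen with the formal positive charge. O1 is the terminal oxygen and carries the formal negative charge. The enone has a six-membered ring, with a double bond between C3 and C6. C3 bears the methoxy group and is bonded directly to the ketone carbon, whereas C6 bears one hydrogen and is bonded to a ring methylene. The two ends of this double bond are therefore distinct as drawn: one holds an oxygen substituent and no hydrogen and has the ketone as its neighbour, while the other holds a hydrogen.

The structures thus pose a question of orientation: which end of the carbonyl oxide joins which end of the double bond? The product as drawn answers it: `CO[C@@:3]12C(=O)CCC[C@@H:6]1[O:1][O:9][CH2:2]2`. Here the new bond C2-C3 joins the methylene end to the carbon bearing the methoxy group, and the new bond O1-C6 joins the terminal oxygen to the carbon bearing hydrogen. Two bonds form in this step, and the two oxygens stay joined to each other. The formal charges of the carbonyl oxide are gone from the drawn product. A five-membered ring holding both oxygens is now fused to the six-membered ring of the ketone, and the methoxy group stands on the fusion carbon next to the ketone. The methoxy group and the ketone pass into the product with their own bonds as drawn. The transition state computed for this step has the exo shape.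

Each number in a solvent rests on single points at the gas-phase geometries, in electronic energy at B3LYP-D3(BJ)/def2-SVP, and is set against the gas phase; the barrier is counted from the complex of the two partners; up to 0.5 kcal/mol counts as about the same. The calculation gives this step a barrier of 3.5 kcal/mol in the gas phase. Acetonitrile raises the barrier by 1.0 kcal/mol in the conductor-like model and raises it by 0.5 kcal/mol in SMD: the second counts as about the same as in the gas phase. Toluene raises the barrier by 0.5 kcal/mol in the conductor-like model and raises it by 0.1 kcal/mol in SMD: both count as about the same as in the gas phase. Acetonitrile and toluene leave the barrier about where the other does, 0.5 kcal/mol apart, both in the conductor-like model. By charge is meant the IAO charge. The labelled atoms are C2, O9 and O1 of the carbonyl oxide and C3 and C6 of the enone as drawn; at them C2-C3 and O1-C6 form, while C2-O9 and C3-C6 each drop to a single bond. Signs aside, the labelled atoms bear 0.17 e less charge at the transition state than at the reactant end of the path. Take 100 steps computed alike whose labelled atoms bear over 0.10 e less charge, signs aside, at the transition state: acetonitrile in the conductor-like model lowers the barrier in 31 of them, leaves it about the same in 35 and raises it in 34; this step is among the 34 with the higher barrier; in SMD acetonitrile leaves this step's barrier about the same.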